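`CC(C)[C:3]([S:1][CH2:6][CH:7]=[CH2:4])=[CH2:5]`

What has to be made and what has to be broken? C5-C4 forms and S1-C6 breaks; nothing else is made or severed in `CC(C)[C:3]([S:1][CH2:6][CH:7]=[CH2:4])=[CH2:5]>>CC(C)[C:3](=[S:1])[CH2:5][CH2:4][CH:7]=[CH2:6]`. The remaining bonds only change their order. As drawn, C3-S1 rises to a double bond and C6-C7 rises to a double bond, while C5-C3 drops to a single bond and C7-C4 drops to a single bond. The reactant `[CH2:4]=[CH:7][CH2:6][S:1][C:3](=[CH2:5])C(C)C` carries an allyl group on sulfur and an isopropyl group on C3; the product `[CH2:6]=[CH:7][CH2:4][CH2:5][C:3](=[S:1])C(C)C` keeps the isopropyl group on C3 and has a thiocarbonyl group there. At the saddle point the reacting atoms form a ring of six atoms, in a boat shape.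

Before any energy is quoted, a sceptic asks what exactly the energy refers to. The convention is this: barriers are counted from the reactant at its lowest located minimum; unless something else is named they are given in electronic energy, in the gas phase, at B3LYP-D3(BJ)/def2-SVP. That level is also the one at which the saddle point and the minima on both sides were optimised; every other level is a single point on those structures.

How high is the barrier at the geometry's own level? The computed answer is a 23.3 kcal/mol barrier in electronic energy above the reactant at its lowest located minimum at B3LYP-D3(BJ)/def2-SVP in the gas phase.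

What does the same saddle point cost at each of the other levels? Taken in the order of their names, the calculation finds a 25.9 kcal/mol barrier in electronic energy above the reactant at its lowest located minimum at B3LYP/def2-SVP//B3LYP-D3(BJ)/def2-SVP in the gas phase. Next comes a 25.5 kcal/mol barrier in electronic energy above the reactant at its lowest located minimum at PBE0-D3(BJ)/def2-SVP//B3LYP-D3(BJ)/def2-SVP in the gas phase. Then there is a 28.5 kcal/mol barrier in electronic energy above the reactant at its lowest located minimum at M06-2X/6-311+G(d,p)//B3LYP-D3(BJ)/def2-SVP in the gas phase. After it stands a 29.9 kcal/mol barrier in electronic energy above the reactant at its lowest located minimum at ωB97X-D/6-311+G(d,p)//B3LYP-D3(BJ)/def2-SVP in the gas phase. The list of barriers ends with a 31.6 kcal/mol barrier in electronic energy above the reactant at its lowest located minimum at ωB97M-V/def2-TZVP//B3LYP-D3(BJ)/def2-SVP in the gas phase.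

And what separates the two sides of the step? At the geometry's own level the calculation has a reaction energy in electronic energy between the separate, relaxed molecules of the two sides at B3LYP-D3(BJ)/def2-SVP in the gas phase that comes to -6.2 kcal/mol. For the triple-zeta single point it is a reaction energy in electronic energy between the separate, relaxed molecules of the two sides at ωB97M-V/def2-TZVP//B3LYP-D3(BJ)/def2-SVP in the gas phase that comes to -4.6 kcal/mol.

How does each barrier stand against the one at the geometry's own level? In the same order, in electronic energy in the gas phase, the change from B3LYP-D3(BJ)/def2-SVP to B3LYP/def2-SVP//B3LYP-D3(BJ)/def2-SVP raises the barrier, counted from the reactant at its lowest located minimum, by 2.6 kcal/mol. In electronic energy in the gas phase, the change from B3LYP-D3(BJ)/def2-SVP to PBE0-D3(BJ)/def2-SVP//B3LYP-D3(BJ)/def2-SVP raises the barrier, counted from the reactant at its lowest located minimum, by 2.3 kcal/mol. In electronic energy in the gas phase, the change from B3LYP-D3(BJ)/def2-SVP to M06-2X/6-311+G(d,p)//B3LYP-D3(BJ)/def2-SVP raises the barrier, counted from the reactant at its lowest located minimum, by 5.2 kcal/mol. In electronic energy in the gas phase, the change from B3LYP-D3(BJ)/def2-SVP to ωB97X-D/6-311+G(d,p)//B3LYP-D3(BJ)/def2-SVP raises the barrier, counted from the reactant at its lowest located minimum, by 6.7 kcal/mol. In electronic energy in the gas phase, the change from B3LYP-D3(BJ)/def2-SVP to ωB97M-V/def2-TZVP//B3LYP-D3(BJ)/def2-SVP raises the barrier, counted from the reactant at its lowest located minimum, by 8.3 kcal/mol.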